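A forecaster working blind had the structures and the bonds that change, and no number from the calculation. The reaction as drawn is `N#[N+][C:9]([C:7]#[N:2])=[CH:5][O-]>>[N-]=[N+]=[C:9]=[C:7]=[N:2][CH:5]=O`. In the reactant, C9 carries a diazonium group and a cyano group made of C7 and N2, and a double bond joins C9 to C5, which bears the negatively charged oxygen. In the product, C5 is bonded to N2 and keeps its oxygen as a carbonyl. N2-C5 forms, C9-C5 breaks and C7-C9 rises to a double bond, as does the bond from C9 to the diazonium nitrogen, while N2-C7 and the N-N bond drop from triple to double. The reacting atoms make up a ring of four atoms at the transition state.

The forecaster pictured this ring as awkward in geometry yet well prepared electronically. It reasoned that the acceptor power of the diazonium and cyano groups on C9 would push C5 toward N2. The forecaster thought the oxygen would keep C5 stabilised on its way to becoming a formyl carbon. The forecaster reasoned that the price would be the bridging of C9 and N2 by a single carbon. It expected the electronic push and pull to hold the barrier down. The forecaster assumed that C9-C5 would stretch and N2-C5 contract to about the same distance. The forecaster concluded that the two bonds should be roughly symmetric in bonding progress and that the transition state should be central.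

Now the calculation. The path runs in one stage, with a single imaginary frequency of 499i cm-1. On the carbon side, the optimised structures have C9-C5 measuring 1.48 Å at the reactant end of the path and C9-C5 measuring 2.26 Å at the transition state. The forecast of 1.90 Å for C9-C5 was 0.36 Å too short. On the nitrogen side, the computed geometry has N2-C5 measuring 1.40 Å at the product end of the path and N2-C5 measuring 2.09 Å at the transition state. The forecast of 1.92 Å for N2-C5 was 0.17 Å too short.

Distances are one measure of the bonds, and electron sharing is another. By bond order is meant the Wiberg bond order in the IAO basis, by charge the IAO charge, at B3LYP-D3(BJ)/def2-SVP. The two bonds to C5 show an N2-C5 bond order of 0.26 at the transition state and a C9-C5 bond order of 0.24. The remaining two bonds of the ring carry a C7-C9 bond order of 1.34 and an N2-C7 bond order of 2.26. Against the end points, N2-C5 has covered 22% of the way to its product bond order, while C9-C5 has covered 79% of the way to its product bond order. Their bonding progress is thus less symmetric than the forecaster expected. The two forming and breaking bonds have made 51% of their change in bond order on average. The blind forecast that the transition state would be central holds: this is a central transition state.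

The sequence of the two bonds comes next. Along the path N2-C5 lags behind C9-C5, with a synchronicity of 0.44 at the transition state. The motion across the saddle divides as well: N2-C5 makes up 54% of the stretching of the two forming and breaking bonds in the imaginary mode, and C9-C5 makes up 46% of the stretching of the two forming and breaking bonds in the imaginary mode.

The charges on the ring atoms can be read in pairs. The calculation has 0.25 e on C5 at the reactant end of the path and 0.36 e on C5 at the transition state. For the nitrogen there is -0.21 e on N2 at the reactant end of the path and -0.30 e on N2 at the transition state. The carbon that loses C5 has -0.15 e on C9 at the reactant end of the path and -0.34 e on C9 at the transition state.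

What remains is the energy of the step. What follows is electronic energy at ωB97M-V/def2-TZVP on geometries from B3LYP-D3(BJ)/def2-SVP in the gas phase wherever nothing else is named, with each barrier counted from the minimum at the reactant end of the path. Between the two ends stands a reaction energy in electronic energy between the minima at the two ends of the path at ωB97M-V/def2-TZVP//B3LYP-D3(BJ)/def2-SVP in the gas phase that comes to 32.4 kcal/mol. The passage itself costs a barrier of 75.4 kcal/mol in electronic energy above the minimum at the reactant end of the path at ωB97M-V/def2-TZVP//B3LYP-D3(BJ)/def2-SVP in the gas phase. The blind forecast of 27.0 kcal/mol for the barrier in electronic energy above the minimum at the reactant end of the path at ωB97M-V/def2-TZVP//B3LYP-D3(BJ)/def2-SVP in the gas phase was 48.4 kcal/mol too low.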